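`C/[N:9]=[C:3](\c1ccc(C#N)cc1)[O:6][C:5](C)=O>>C[N:9]([C:3](c1ccc(C#N)cc1)=[O:6])[C:5](C)=O`

`C/[N:9]=[C:3](\C1CC1)[O:6][C:5](C)=O>>C[N:9]([C:3](C1CC1)=[O:6])[C:5](C)=O`

The two reactions drawn here belong to one class: read from left to right, each is a Mumm rearrangement.

What stays the same: the 4-cyanophenyl member and the cyclopropyl member share one reacting core. N9 carries a methyl group and is double-bonded to C3. C3 also holds O6, and O6 holds an acetyl group whose carbonyl carbon is C5. C5 carries a methyl group and its own carbonyl oxygen; that oxygen has no label and stays on C5 in both reactions.

The bond changes are common to both. N9-C5 forms and O6-C5 breaks. C3-O6 rises to a double bond and C3-N9 drops to a single bond.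

The one thing changed is the group on C3. In the 4-cyanophenyl member it is a benzene ring joined to C3 through one ring carbon, with a cyano group para to C3. In the cyclopropyl member it is a three-membered carbon ring, also joined to C3 through one ring carbon. C3 is part of neither N9-C5 nor O6-C5, and it keeps this group from reactant to product. The group sits one atom away from N9 and from O6, the atoms whose bonds to C5 form and break.

Each product has three carbon groups on N9: the methyl group, the acetyl group and the C3 carbonyl, which keeps the 4-cyanophenyl or cyclopropyl group.

Both members' barriers are counted from the reactant at its lowest located minimum; the kind of energy and the medium stay the same throughout: electronic energy, in the gas phase; a gap is called only where it is larger than 1.0 kcal/mol; no structure is optimised anew for either level: the geometries are those of B3LYP-D3(BJ)/def2-SVP.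

The 4-cyanophenyl member comes to a barrier of 17.8 kcal/mol at B3LYP-D3(BJ)/def2-SVP, the cyclopropyl member to one of 16.4 kcal/mol; the gap is 1.4 kcal/mol, and the lower barrier is the cyclopropyl member's.

At B3LYP-D3(BJ)/def2-TZVP, the 4-cyanophenyl member has a barrier of 18.3 kcal/mol and the cyclopropyl member one of 16.8 kcal/mol, a gap of 1.5 kcal/mol with the cyclopropyl member as the lower.

From B3LYP-D3(BJ)/def2-SVP to B3LYP-D3(BJ)/def2-TZVP the 4-cyanophenyl member's barrier moves by +0.5 kcal/mol and the cyclopropyl member's by +0.4 kcal/mol; taken as the cyclopropyl member's barrier less the 4-cyanophenyl member's, the gap is -1.4 kcal/mol at B3LYP-D3(BJ)/def2-SVP and -1.5 kcal/mol at B3LYP-D3(BJ)/def2-TZVP, a move of 0.1 kcal/mol.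

For the 136 pairs counted in this class, which 109 reactions make up, a single barrier moves by a median of 0.5 kcal/mol, the gap of a pair by a median of 0.2 kcal/mol, signs left aside; eight of ten gaps keep within 0.4 kcal/mol; 70 of the pairs have a gap that is called at B3LYP-D3(BJ)/def2-SVP: at B3LYP-D3(BJ)/def2-TZVP the order is kept in 67 of these, turned round in none and too close to call in 3; this pair is one of those counted.

If a further pair of this class is in question, the gap at B3LYP-D3(BJ)/def2-SVP carries over to B3LYP-D3(BJ)/def2-TZVP as it is, within 0.4 kcal/mol in eight cases of ten; a single barrier is another matter: its median move, 0.5 kcal/mol, is at least twice the gap's, 0.2 kcal/mol; how true either level is lies outside these numbers.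

The gap of this pair moves by 0.1 kcal/mol, which lies within the 0.4 kcal/mol of eight in ten; the cyclopropyl member has the lower barrier at B3LYP-D3(BJ)/def2-SVP and at B3LYP-D3(BJ)/def2-TZVP alike: the order holds.

How often such an estimate holds was counted on some computed cases of the class; for further cases it may hold less often.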